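Which groups sit at the reacting atoms? The step as drawn is `C=[C:5](C)[CH:3]=O.CC[NH:6]C>>CC[N:6](C)[CH:3]=O.C=[CH:5]C`. The class of this step gathers steps that start from two molecules, drawn from a public data set and recomputed alike, in each of which, as here, a carbon-hydrogen bond forms, a carbon-nitrogen bond forms, a carbon-carbon bond breaks and a hydrogen-nitrogen bond breaks. For the class it counts which bonds change and which of them share an atom, nothing else in the molecules; no member has more than 10 non-hydrogen atoms.

What does the aldehyde carry at its reacting carbons? C5 is an alkene carbon: it bears a methylene end through its double bond, a methyl group and the formyl carbon C3. C3 bears the carbonyl oxygen and one hydrogen, and a single bond joins it to C5.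

And the amine? N6 bears an ethyl group, a methyl group and H6, the one hydrogen on that nitrogen.

Which bonds change? Two bonds break, C5-C3 and N6-H6. Two bonds form, N6-C3 and H6-C5. H6 passes from N6 to C5, and C3 passes from C5 to N6.

What shape do the reacting atoms take at the saddle point? H6, C5, C3 and N6 make up a ring of four atoms there.

What is new in the products? The new N6-C3 bond makes the amide `CC[N:6](C)[CH:3]=O`, whose nitrogen now bears the formyl carbon. The new H6-C5 bond makes propene `C=[CH:5]C`, whose carbon C5 now bears the former H6 where the formyl carbon stood.

Counted from the separated molecules: electronic energies, gas phase, geometries from B3LYP-D3(BJ)/def2-SVP throughout. From B3LYP/def2-SVP to B3LYP-D3(BJ)/def2-SVP this step's barrier goes from 63.8 kcal/mol to 56.2 kcal/mol: by -7.6 kcal/mol. The 90 steps of its class computed alike show -6.2 kcal/mol in the median for that change, eight of ten between -7.7 kcal/mol and -4.5 kcal/mol: this step lies inside that span. For a next step computed alike expect the barrier at B3LYP-D3(BJ)/def2-SVP within 1.7 kcal/mol of its barrier at B3LYP/def2-SVP plus the class's median: of the steps counted, eight of ten or more bear that out. On this step itself the barrier at B3LYP/def2-SVP lies 7.6 kcal/mol from the one at B3LYP-D3(BJ)/def2-SVP; the median added brings it to 57.6 kcal/mol, 1.4 kcal/mol away: within the allowance. This step belongs to the 90 steps counted.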